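`Cl[c:8]1o[cH:7][cH:9][cH:1]1.O=C(C(F)(F)F)[CH:4]=[CH2:2]`

I start with the furan ring. C8 and C7 are the two ring carbons bonded to the oxygen. C8 carries the group that varies, and C7 carries a hydrogen. Beside C8 sits C1, and beside C7 sits C9. The partner in all four members is `[CH2:2]=[CH:4]C(=O)C(F)(F)F`. Its C4 carries the carbonyl of the trifluoromethyl ketone, and its C2 is the methylene end.

Now the bonds. Two bonds form: C8-C2 and C7-C4. C1-C9 rises to a double bond. C8-C1, C9-C7 and C2-C4 each drop to a single bond. The reacting atoms form a ring of six atoms at the transition state in every member. For the chloro member the whole change is `Cl[c:8]1o[cH:7][cH:9][cH:1]1.O=C(C(F)(F)F)[CH:4]=[CH2:2]>>O=C(C(F)(F)F)[C@@H:4]1[C@@H:7]2O[C@@:8](Cl)([CH:1]=[CH:9]2)[CH2:2]1`, and it ends in `O=C([C@H]1C[C@]2(Cl)C=C[C@H]1O2)C(F)(F)F`.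

The four furans are the chloro member `Cl[c:8]1[cH:1][cH:9][cH:7]o1`, the methoxy member `CO[c:8]1[cH:1][cH:9][cH:7]o1`, the bromo member `Br[c:8]1[cH:1][cH:9][cH:7]o1` and the methylthio member `CS[c:8]1[cH:1][cH:9][cH:7]o1`. I sort them by the atom bound to C8. Chloro and bromo put a halogen there. Methoxy and methylthio put an oxygen or a sulfur there, with a methyl group behind it. Either way, the varied group stands directly on a reacting atom.

What should that change? The forecaster reasoned that the barrier would fall as the furan became a better electron donor toward a very electron-poor partner. The forecaster expected that the methoxy member would react most readily through donation from its oxygen lone pair. The forecaster reasoned that the methylthio member should come second because a sulfur lone pair would overlap less well with the carbon framework. The forecaster judged that bromine and chlorine would sit above both, since their inductive pull should outweigh their lone-pair donation. The forecaster reasoned that chlorine would withdraw more strongly, so the bromo member should be slightly easier than the chloro member.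

Time for energies. Barriers are counted from the separated molecules; unless something else is named they are given in electronic energy, in the gas phase, at ωB97M-V/def2-TZVP//B3LYP-D3(BJ)/def2-SVP. The members are compared by their exo transition states, and the endo ones are left out. On the sequence of the four, the blind forecast that the barriers would rise in the order the methoxy member, the methylthio member, the bromo member and the chloro member holds as far as the calculation tells them apart: in rising order of the barrier in electronic energy above the separated molecules at ωB97M-V/def2-TZVP//B3LYP-D3(BJ)/def2-SVP in the gas phase: the methoxy member, 13.5 kcal/mol; the methylthio member, 14.8 kcal/mol, and the bromo member, 15.3 kcal/mol, and the chloro member, 15.3 kcal/mol, about the same. Across the series I get a range of 1.8 kcal/mol between the lowest and the highest value of the barrier in electronic energy above the separated molecules at ωB97M-V/def2-TZVP//B3LYP-D3(BJ)/def2-SVP in the gas phase in the series.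

Which other quantity moves from member to member? I try the reaction energy. In rising order of the reaction energy in electronic energy between the separate, relaxed molecules of the two sides at ωB97M-V/def2-TZVP//B3LYP-D3(BJ)/def2-SVP in the gas phase: the chloro member, -16.8 kcal/mol, and the bromo member, -16.7 kcal/mol, and the methoxy member, -16.7 kcal/mol, about the same; the methylthio member, -14.5 kcal/mol.

Now the transition states themselves. The transition state is central in all four members. I measure C7-C4. In rising order of the length of C7-C4 at the transition state: the methoxy member, 2.40 Å, and the methylthio member, 2.42 Å, about the same; the chloro member, 2.46 Å, and the bromo member, 2.47 Å, about the same.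

How far have the bonds come? The bond orders are of Wiberg's kind, in the IAO basis, at B3LYP-D3(BJ)/def2-SVP. The two forming bonds have made 42% of their change in bond order on average at the transition state of the chloro member, and the two forming bonds have made 43% of their change in bond order on average at the transition state of the methoxy member. For the remaining pair, the two forming bonds have made 41% of their change in bond order on average at the transition state of the bromo member, and the two forming bonds have made 44% of their change in bond order on average at the transition state of the methylthio member.

How evenly do the two bonds move? At the transition state of the methoxy member, C8-C2 is further along than C7-C4, with a synchronicity of 0.68 at the transition state of the methoxy member. The methylthio structure pairs C8-C2 at 1.90 Å at the transition state of the methylthio member with a synchronicity of 0.65 at the transition state of the methylthio member. For the chloro member I find C8-C2 at 1.93 Å at the transition state of the chloro member and a synchronicity of 0.65 at the transition state of the chloro member. The bromo saddle point shows C8-C2 at 1.93 Å at the transition state of the bromo member and a synchronicity of 0.64 at the transition state of the bromo member.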